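Let's put the two molecules on the board. In `[H]/N=[C:3](\[O:8]N)C(C)C`, C3 carries an isopropyl group, a doubly bonded nitrogen with its hydrogen, and O8, and O8 in turn carries an amino group. Beside it we draw carbon monoxide, `[C-:5]#[O+:6]`, with C5 joined to O6 by a triple bond. In the product, `[H]/N=[C:3](\[C:5](=[O:6])[O:8]N)C(C)C`, C5 stands between C3 and O8, and C5 and O6 are joined by a double bond. So C3-O8 breaks, while C5-C3 and C5-O8 form in the same step. At the saddle point, three of the four labelled atoms, C3, C5 and O8, form a ring, and C5-O6 lies outside it.

We have the saddle point and the minima on both sides as optimised at B3LYP-D3(BJ)/def2-SVP, and every other level we use is a single point on those structures. How high is this saddle point above the two separated molecules? And how far does that number differ from level to level?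

For our bookkeeping, the level is B3LYP-D3(BJ)/def2-SVP in the gas phase and the energies are given in electronic energy, unless something else is named; a barrier is counted from the separated molecules. We start with the level of the optimisation, where the calculation finds a 50.8 kcal/mol barrier in electronic energy above the separated molecules at B3LYP-D3(BJ)/def2-SVP in the gas phase.

Now we keep the structures and turn to the first of the two single points. This gives a 63.5 kcal/mol barrier in electronic energy above the separated molecules at M06-2X/def2-TZVP//B3LYP-D3(BJ)/def2-SVP in the gas phase. Set against B3LYP-D3(BJ)/def2-SVP, M06-2X/def2-TZVP//B3LYP-D3(BJ)/def2-SVP raises the barrier, counted from the separated molecules, by 12.7 kcal/mol, both in electronic energy in the gas phase.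

Then we turn to the second single point on the same structures. Here we get a 63.1 kcal/mol barrier in electronic energy above the separated molecules at ωB97M-V/def2-TZVP//B3LYP-D3(BJ)/def2-SVP in the gas phase. Set against B3LYP-D3(BJ)/def2-SVP, ωB97M-V/def2-TZVP//B3LYP-D3(BJ)/def2-SVP raises the barrier, counted from the separated molecules, by 12.3 kcal/mol, both in electronic energy in the gas phase.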